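The forecaster could see two drawn structures, the list of bonds that change, and the method to be used. It could see no energy, no distance and no bond order. The starting molecule is `C[C@@H](O)COC=O`, an open chain that carries a formate ester at one end and a methyl group at the other, with a hydroxyl group on the carbon between them. The product is `O[C@H]1CO[C@H](O)C1`, a saturated ring of five atoms that holds one oxygen.

What has to happen can be read from the labelled drawing, `O[C@@H](CO[CH:8]=[O:2])[CH3:5]>>O[C@H]1CO[C@H:8]([OH:2])[CH2:5]1`. The methyl carbon C5 is joined to the formate carbon C8, and C5-C8 forms. The hydrogen H5 leaves the methyl group, and C5-H5 breaks. It ends on the former carbonyl oxygen, where O2-H5 forms. The bond C8-O2 drops to a single bond.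

How high would the climb be? The forecaster reasoned that nothing in the molecule helps the process along. It thought that the methyl carbon-hydrogen bond is strong and that no neighbouring pi system could steady whatever develops at C5. The forecaster judged the formate carbonyl to be a reluctant partner for a carbon nucleophile. The hydroxyl group was expected to stay a spectator. The forecaster concluded that the cost should come from bending a saturated hydrogen onto the carbonyl oxygen while the carbon-carbon bond is made, and that the barrier would be very high.

What would the saddle point look like? The forecaster pictured hydrogen transfer and carbon-carbon bond making as going on side by side in one cyclic arrangement. The new carbon-carbon contact was expected to be that of a partly made bond. The breaking bond to hydrogen should be clearly stretched, with the hydrogen expected to lie between carbon and oxygen. The forecaster inferred from this that the transition state would be central.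

Now the geometry as optimised. The reacting atoms C5, H5, O2 and C8 form a ring of four atoms at the saddle point, and the path has a single stage. The new carbon-carbon contact appears as C5-C8 measuring 2.08 Å at the transition state, against C5-C8 measuring 1.54 Å at the product end of the path. On that distance, the blind forecast of 2.15 Å for C5-C8 at the transition state is 0.07 Å longer than the calculated value and counts as a hit.

The next question is the bond that gives up the hydrogen. It starts as C5-H5 measuring 1.10 Å at the reactant end of the path, and the saddle point has C5-H5 measuring 1.45 Å at the transition state. The forecast of 1.40 Å for C5-H5 is 0.05 Å shorter than the calculated value and counts as a hit. On the other side of the hydrogen, the optimised structure has O2-H5 measuring 1.25 Å.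

Distances alone do not say how much of each bond is there. For what comes next, bond orders are Wiberg bond orders in the IAO basis and charges are IAO charges, at B3LYP-D3(BJ)/def2-SVP. The saddle point shows C5-C8 with a bond order of 0.38 at the transition state, O2-H5 with a bond order of 0.33 and C5-H5 with a bond order of 0.29. The carbonyl bond stands as C8-O2 with a bond order of 1.17.

How far has each bond come on its own scale? For the breaking bond, C5-H5 has made 70% of its change in bond order. For the two forming bonds, C5-C8 has made 39% of its change in bond order, and O2-H5 has made 38% of its change in bond order. Across them, on average the three forming and breaking bonds stand at 49% of their change in bond order. As to where the saddle point lies between the two ends, the blind forecast that the transition state would be central holds: the transition state is central.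

The energy remains. As a convention, energies are given in electronic energy at ωB97M-V/def2-TZVP//B3LYP-D3(BJ)/def2-SVP in the gas phase, unless something else is named, and a barrier is counted from the minimum at the reactant end of the path. Ring closure comes with a 7.6 kcal/mol reaction energy in electronic energy between the minima at the two ends of the path at ωB97M-V/def2-TZVP//B3LYP-D3(BJ)/def2-SVP in the gas phase. The calculation finds a barrier of 87.3 kcal/mol in electronic energy above the minimum at the reactant end of the path at ωB97M-V/def2-TZVP//B3LYP-D3(BJ)/def2-SVP in the gas phase. Against this number, the blind forecast of 66.0 kcal/mol for the barrier in electronic energy above the minimum at the reactant end of the path at ωB97M-V/def2-TZVP//B3LYP-D3(BJ)/def2-SVP in the gas phase lies 21.3 kcal/mol under the calculated value.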